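Take `CN1[CH2:1][CH:5]=[C:4](c2cccc(Cl)c2)[CH2:7]1>>Cn1[cH:1][cH:5][c:4](-c2cccc(Cl)c2)[cH:7]1.[H][H]`: the bond to be made is H1-H7, and the bonds to be broken are H1-C1 and C7-H7. As drawn, from left to right, this step is a loss of dihydrogen from a five-membered ring (a 1,4-elimination across the ring).

The reactant is a five-membered ring of four carbons and one nitrogen. The nitrogen carries a methyl group and is bonded to C1 and to C7, the two methylene carbons of the ring. C1 bears H1 and a second hydrogen, and its carbon neighbour in the ring is C5. C7 bears H7 and a second hydrogen, and its carbon neighbour in the ring is C4. C5-C4 is the one double bond of the ring. C5 carries a single hydrogen. C4 carries a phenyl ring, with a chlorine meta to the bond that joins this ring to C4. The aryl group therefore stands next to C7, and the hydrogen on C5 stands next to C1.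

H1 and H7 start on different carbons, and those two carbons are linked through the nitrogen on one side and through C5 and C4 on the other. The methyl group, the nitrogen's ring bonds and the aryl group all stay in place as drawn.

In the same step, C5-C4 drops to a single bond. C1-C5 rises to a double bond, and C4-C7 rises to a double bond. The ring of `Cn1[cH:1][cH:5][c:4](-c2cccc(Cl)c2)[cH:7]1` is now a pyrrole, in which C1 and C7 each bear one hydrogen, and H1 and H7 leave as `[H][H]`.

Electronic energies in the gas phase, barriers from the reactant at its lowest located minimum; both levels on geometries from B3LYP-D3(BJ)/def2-SVP. From B3LYP-D3(BJ)/def2-SVP to B3LYP-D3(BJ)/def2-TZVP this step's barrier goes from 45.7 kcal/mol to 46.4 kcal/mol: by +0.7 kcal/mol. The class's own record, 149 steps computed alike: a median move of +0.9 kcal/mol, eight of ten from +0.3 kcal/mol to +1.7 kcal/mol: this step lies inside that span. In eight of ten or more of these steps the class's median, added to the barrier at B3LYP-D3(BJ)/def2-SVP, gave the barrier at B3LYP-D3(BJ)/def2-TZVP to within 0.8 kcal/mol: on a next step of the class computed alike allow for that much. This step's own sum, 46.6 kcal/mol, misses its barrier at B3LYP-D3(BJ)/def2-TZVP by 0.2 kcal/mol: within the allowance.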